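The bonds that have to break in `CC(C)(C)O[C:8]1=[CH:5][C@H:7](C)[N:4]=[N:9][CH2:1]1>>CC(C)(C)O[C:8](/[CH:5]=[CH:7]\C)=[CH2:1].[N:9]#[N:4]` are C7-N4 and C1-N9. As drawn, from left to right, this step is a retro-Diels-Alder loss of dinitrogen from a 3,6-dihydropyridazine to a diene. The reactant, `C[C@H:7]1[CH:5]=[C:8](OC(C)(C)C)[CH2:1][N:9]=[N:4]1`, is a six-membered ring running C1, N9, N4, C7, C5, C8, with double bonds drawn at N9-N4 and C5-C8. C7 is a stereocentre drawn in one configuration, and it carries a methyl group and a hydrogen. C8 carries the tert-butoxy group, C5 a single hydrogen, and C1 two hydrogens. The loss of C7-N4 and C1-N9 opens the ring and leaves two molecules on the product side. One is dinitrogen, `[N:9]#[N:4]`, in which N9-N4 is drawn as a triple bond. The other is the diene `[CH2:1]=[C:8](/[CH:5]=[CH:7]\C)OC(C)(C)C`, with the four-carbon backbone C1, C8, C5, C7. No pair of atoms is newly joined in this step; the new features are in the bonds between atoms already linked. C8-C1 rises to a double bond, and C1 is the methylene end of the diene. C7-C5 rises to a double bond, drawn with C8 and the methyl group on the same side, and C7 is no longer a stereocentre. C5-C8 drops to a single bond, and the tert-butoxy group stands on an inner carbon of the diene. Everything here is at B3LYP-D3(BJ)/def2-SVP in the gas phase, the geometries and harmonic frequencies too; in this class one molecule becomes two; both reaction energies are taken between the separate, relaxed molecules of the two sides, the reactant side's energy being taken off the product side's. This step's reaction energy: -30.7 kcal/mol in electronic energy, -34.9 kcal/mol with zero-point energy; the correction is -4.2 kcal/mol. Zero-point energy is what vibrations hold even at absolute zero; two molecules made from one have fewer vibrations together than the one had. Class aside, over 8,144 computed steps in which one molecule becomes two, none larger than 24 non-hydrogen atoms, around a median of -3.8 kcal/mol, four in five of the corrections lie from -5.0 kcal/mol to -2.4 kcal/mol; so a step of no known class is estimated by its electronic reaction energy less 3.8 kcal/mol, with 1.4 kcal/mol as the margin. Within the class, over 345 counted steps, the correction has its median at -4.0 kcal/mol; -4.3 kcal/mol to -3.7 kcal/mol holds four of five; this step's own correction lies inside that range. For a further step of the class: take 4.0 kcal/mol off its electronic reaction energy to obtain the one with zero-point energy; margin 0.3 kcal/mol (how far that range reaches from its median); a margin here is on the correction alone, not on the reaction energy's own accuracy. For this step the coarser estimate is -34.5 kcal/mol, the computed value -34.9 kcal/mol: 0.4 kcal/mol away, inside the coarser rule's margin of 1.4 kcal/mol. With the class known, -30.7 kcal/mol less 4.0 kcal/mol comes to -34.7 kcal/mol, which leaves 0.2 kcal/mol to the computed -34.9 kcal/mol, inside the class's margin of 0.3 kcal/mol; here the class's rule comes nearer.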